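How high is the barrier when the substrate and the pyridone below trade protons, and how close can someone get from the drawings alone?

Let us stand in the forecaster's place. The forecaster had the drawn structures, the bonds that change and what was asked. It had no computed number. This is what it saw: `CCS[C@:11](C)([N@H+:5](C)Cc1c(F)cc2c(=O)c(C(=O)O)cn(CC)c2c1F)[O-:9].[nH:8]1cccc[c:6]1=[O:4]>>Fc1c(C[N:5](C)[C@@:11](SCC)([OH:9])C)c(cc2c(c(C(=O)O)cn(c12)CC)=O)F.c1ccc[c:6]([n:8]1)[OH:4]`. The change drawn is a proton relay by way of 2-pyridone that turns a zwitterionic tetrahedral adduct into the neutral one.

Read the drawing slowly. On the left, N5 carries H5 and a positive formal charge, and O9 on C11 carries a negative one. In the pyridone, N8 carries H8 and O4 is bonded to C6. On the right, O9-H8 and H5-O4 have formed, while N5-H5 and N8-H8 have broken. So two bonds to hydrogen form and two break.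

Now the reasoning from those structures. The forecaster reasoned that separated charges on nearby atoms would be very costly. It expected neutralising them to release a large amount of energy, even after paying for the less favoured hydroxypyridine tautomer. The forecaster judged that the reactant side would be a shallow minimum and that the energy would quickly fall toward the neutral products. The forecaster inferred its figure for the barrier from these points.

For the distances, it thought O9 would be an intensely basic site. The forecaster also reasoned that a delocalised pyridonate-like ring would be a good transient anion. It pictured the alkoxide pulling H8 strongly. The energy maximum should come with H8 near the midpoint between N8 and O9 or slightly beyond. The forecaster reasoned that H8 should sit nearer to O9 than to N8 because oxygen-hydrogen bonds would be shorter and the alkoxide would be the stronger base. It expected both distances to be stretched.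

That is all the drawings offered, so we turn to the calculation.

The origin of the energies and geometries is the neural network potential OrbMol v2. For everything below, gas-phase electronic energy is meant, measured from the reactant-side minimum; in that minimum the molecules form one complex.

The energy balance of the step is a reaction energy that comes to -3.6 kcal/mol from the first minimum to the last, the products staying together as one complex. The climb comes out as a barrier of 4.5 kcal/mol. The blind guess of 3.0 kcal/mol for the barrier lies 1.5 kcal/mol under the calculated value. Only one starting arrangement and conformer of the partners was followed.

Next we look at the saddle point itself. Bond orders are Wiberg's, from GFN2-xTB. The proton H8 shows O9-H8 with a bond order of 0.49 at the transition state and N8-H8 with a bond order of 0.38. The proton H5 shows N5-H5 with a bond order of 0.70 and H5-O4 with a bond order of 0.19. The heavy atoms around them show C11-O9 with a bond order of 1.15, N5-C11 with a bond order of 0.82 and O4-C6 with a bond order of 1.39.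

Distances come last. For the two bonds that break, the calculation gives N5-H5 at 1.04 Å at the path's start and N8-H8 at 1.05 Å at the path's start. For the two bonds that form, the optimised structures have O9-H8 of length 0.99 Å at the product end and H5-O4 at 0.99 Å at the path's product end. Around H5 the computation yields an N5-H5 distance of 1.10 Å at the saddle and H5-O4 at 1.49 Å in the transition state. Around H8 stands O9-H8 at 1.16 Å in the transition structure. The guess of 1.16 Å for O9-H8 is exactly the calculated value. On the other side of that proton stands N8-H8 at 1.33 Å at the saddle point. The guess of 1.30 Å for N8-H8 is 0.03 Å shorter than the calculated value. The potential mimics ωB97M-V/def2-TZVPD. A fit to DFT on related steps lowered the energy of the saddle point by three tenths of a kcal/mol. The electronic energies contain no zero-point energy, while a hydrogen moves in this step.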